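`[RhH2+:5]<-1<-2(<-[P:8](c3ccccc3)(CC[P:1]2(c2ccccc2)c2ccccc2)c2ccccc2)(<-[OH:2]C)<-[CH2:3]=[CH:6]1c1[n:4]cc(OC[C@@H]2CCN2)cc1`

Both sides of the step keep the same frame: Rh5 holds P1 and P8 of a chelate with an ethane bridge and phenyl rings on each phosphorus, the oxygen of a methanol, and an unnamed hydrogen that stays put. The pyridine ring also survives intact, with its ether oxygen leading through a methylene to an azetidine ring whose stereocentre is drawn the same way on both sides.

`[RhH2+:5]<-1<-2(<-[P:8](c3ccccc3)(CC[P:1]2(c2ccccc2)c2ccccc2)c2ccccc2)(<-[OH:2]C)<-[CH2:3]=[CH:6]1c1[n:4]cc(OC[C@@H]2CCN2)cc1>>[RhH+:5]<-1(<-[P:1](c2ccccc2)(CC[P:8]1(c1ccccc1)c1ccccc1)c1ccccc1)(<-[OH:2]C)[C@H:6]([CH3:3])c1ccc(c[n:4]1)OC[C@@H]1CCN1`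

The change drawn is an insertion of an alkene into one rhodium-hydrogen bond of a cationic dihydride. The ligands on Rh5 at the start include bis(diphenylphosphino)ethane and methanol. Behind both energies and geometries stands a neural network potential, OrbMol v2.

Now the part that changes. The atoms in play are H5, C3 and C6, with C6 the alkene carbon attached to the pyridine ring at the carbon beside N4. On the far side of the drawing, C6 is bonded to Rh5 as a new stereocentre and C3 has become a methyl group. C3-H5 forms while Rh5-H5 and Rh5-C3 turn into an agostic contact. The drawing omits it, but at the end H5 and C3 are still held by Rh5, an agostic contact. At the start the alkene is already lined up with the bond from Rh5 to H5.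

The drawing leaves a few things open. How far has H5 travelled at the top? Does C6-C3 stretch early or late? Do P1 and P8 respond in the same way? Does H2 on the methanol stay pointed at N4 throughout?

Take the hydrogen first. Rh5-H5 goes from 1.57 Å at the outset to 1.62 Å at the top and to 1.88 Å at the finish. Rh5-C3 is 2.23 Å at the top, against 2.24 Å at the outset and 2.34 Å at the finish. C3-H5 is 1.17 Å at the finish. The saddle-point length of C3-H5 is left out, as the method fixes it less well.

Then the carbon frame. C6-C3 is 1.42 Å at the top, against 1.38 Å at the outset and 1.50 Å at the finish. At the top Rh5-C6 is 2.16 Å, at the finish 2.08 Å.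

The phosphorus pair comes next, and the two arms of the chelate go separate ways. Rh5-P1 goes from 2.38 Å at the outset to 2.33 Å at the top and to 2.22 Å at the finish. Rh5-P8 is 2.27 Å at the outset, 2.30 Å at the top and 2.35 Å at the finish.

Last, the contact across the complex, between the methanol and the pyridine ring. The distance H2···N4 is 1.8 Å at the outset, 1.7 Å at the top and 1.7 Å at the finish.

Before the energies, a note on the model. OrbMol v2 imitates ωB97M-V/def2-TZVPD; a small network trained at that level on like steps corrected the electronic energies. The system carries a single positive charge overall, and the counterion was left out. The zero is the starting minimum, in gas-phase electronic energy.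

This step has a 2.1 kcal/mol barrier. One initial conformer lies behind the barrier. Forms with the ligands rearranged were not computed. The second minimum sits 4.8 kcal/mol below the first. One barrier of the step, forward or back, is near the error of the method. Zero-point energy is left out of the electronic energies, and a hydrogen moves in this step.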